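The bond I have to make in `O=Cc1cn[c:6]([N:8]=[N+:2]=[N-:1])[n:3]c1>>O=Cc1cn[c:6]2[n:8][n:2][n:1][n:3]2c1` is N3-N1. I have none to break outright. The other two changes are changes of order. I fix my measure for those now: the charges are IAO charges and the bond orders are of Wiberg's kind, in the IAO basis. By that measure C6-N8 goes up and N2-N1 goes down.

Now the atoms. C6 is a carbon of the six-membered ring, and it carries the azide chain N8, N2, N1, in that sequence. N3 is the ring nitrogen bonded to C6. N1 is the end of the chain and bears the formal negative charge as drawn. N2 bears the formal positive charge. C6 and N3 are already bonded, and the chain runs from C6 out to N1, so N3-N1 closes a ring. I count that ring in the drawn structure. The product carries a five-membered ring fused to the six-membered one, with four nitrogens and one carbon in it. The aldehyde group stands on the six-membered ring in both structures, and none of my bonds touches it.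

The step drawn here, read from left to right, is an azide-tetrazole ring closure.

That gives me a list to settle. Where does the transition state lie? How high is it? How far have the changing bonds come there? Is there a stop on the way? I hold all four open and walk the path from the reactant end.

The stop comes first, and I settle it now: the path runs in one stage.

Energies come next, and I pin down their convention: the level is B3LYP-D3(BJ)/def2-SVP in the gas phase and the energies are given in electronic energy, unless something else is named; a barrier is counted from the minimum at the reactant end of the path.

One distance is enough for me to follow, the gap between N3 and N1. I take a point on the climb and look at those two atoms: at 24% of the stretch of the path in which the bonds change the electronic energy at B3LYP-D3(BJ)/def2-SVP in the gas phase is 22.5 kcal/mol above the minimum at the reactant end of the path, with N3-N1 at 2.18 Å (bond order 0.23).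

Next I look for the crest. The transition state lies at 49% of the stretch of the path in which the bonds change. Its height comes out as a barrier of 25.0 kcal/mol in electronic energy above the minimum at the reactant end of the path at B3LYP-D3(BJ)/def2-SVP in the gas phase. Beside it stands a barrier of 24.3 kcal/mol in electronic energy above the minimum at the reactant end of the path at ωB97M-V/def2-TZVP//B3LYP-D3(BJ)/def2-SVP in the gas phase.

What about the crest in terms of the bonds? Judged by how far the bond changes have come, the transition state is early.

Now the new bond alone. Where on the stretch does it pass the midpoint of its change? N3-N1 reaches half of its change at 59% of the stretch of the path in which the bonds change.

I go on along the stretch and look at N3 and N1 again: at 97% of the stretch of the path in which the bonds change the electronic energy at B3LYP-D3(BJ)/def2-SVP in the gas phase is 12.0 kcal/mol above the minimum at the reactant end of the path, with N3-N1 at 1.44 Å (bond order 1.08).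

The point at 97% of that stretch is not the path's end: its energy stands 4.2 kcal/mol above the minimum at the product end of the path. The whole step shows a reaction energy in electronic energy between the minima at the two ends of the path at B3LYP-D3(BJ)/def2-SVP in the gas phase that comes to 7.8 kcal/mol.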